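`CC[C:5](/[CH:9]=[CH:4]\[CH:3]=[CH2:2])=[CH2:6]`

What has to be made, and what broken, between C2 and C6 in this reaction? Read it as drawn: `CC[C:5](/[CH:9]=[CH:4]\[CH:3]=[CH2:2])=[CH2:6]>>CC[C:5]1=[CH:9][CH:4]=[CH:3][CH2:2][CH2:6]1`. The step drawn here, read from left to right, is a 6 pi electrocyclic ring closure.

Start on the left. What is the reactant? It is an open chain of six carbons, running C2, C3, C4, C9, C5, C6, with an ethyl group as a branch on C5. The chain carries three double bonds: C2-C3, C4-C9 and C5-C6. Across the middle one, C4-C9, the drawn structure places C3 and C5 cis. Which atoms are the two ends of the chain? They are C2 and C6, each a terminal methylene with two hydrogens and no other group. Each has one neighbour in the chain: C3 for C2, and C5 for C6.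

So what has to be made? One new bond, C2-C6, forms between those two ends. And what has to be broken? No bond breaks: every link of the chain stays in place, and what changes along it is the order. C2-C3 drops to a single bond, C4-C9 drops to a single bond, and C5-C6 drops to a single bond. C3-C4 rises to a double bond, and C9-C5 rises to a double bond. Where is the ethyl group in all this? It stands on C5, next to the reacting end C6, and its own two carbons take part in none of these changes.

New in the product is a six-membered carbon ring, closed by C2-C6. C2 and C6 are now ring methylenes, each bearing two hydrogens, and C5 bears the ethyl group on a ring double bond.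

Both barriers are electronic energies in the gas phase, counted from the reactant at its lowest located minimum, on geometries from B3LYP-D3(BJ)/def2-SVP. +0.8 kcal/mol: by so much this step's barrier moves from B3LYP-D3(BJ)/def2-SVP, 25.7 kcal/mol, to B3LYP-D3(BJ)/def2-TZVP, 26.5 kcal/mol. For that change the class's median is +0.6 kcal/mol over 171 steps computed alike; eight of ten lie between +0.1 kcal/mol and +1.0 kcal/mol; this step lies inside that span. In eight of ten or more of these steps the class's median, added to the barrier at B3LYP-D3(BJ)/def2-SVP, gave the barrier at B3LYP-D3(BJ)/def2-TZVP to within 0.5 kcal/mol: on a next step of the class computed alike allow for that much. Tried on this step: 26.3 kcal/mol expected, 26.5 kcal/mol found at B3LYP-D3(BJ)/def2-TZVP: off by 0.2 kcal/mol, inside the allowance.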